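`N#CC/[CH:6]=[S+:9]/[O-:1].FC(F)(F)[C:5]#[CH:2]>>N#CC[C@H:6]1[S:9][O:1][C:5](C(F)(F)F)=[CH:2]1`

`FC(F)(F)c1ccc(/[CH:6]=[S+:9]/[O-:1])cc1.FC(F)(F)[C:5]#[CH:2]>>FC(F)(F)c1ccc([C@@H:6]2[S:9][O:1][C:5](C(F)(F)F)=[CH:2]2)cc1`

The two reactions drawn here belong to one class: read from left to right, each is a 1,3-dipolar cycloaddition of a sulfine (a thiocarbonyl oxide) to an alkyne.

What stays the same: the alkyne and the reacting core of the sulfine. Both reactions use the same terminal alkyne, with a hydrogen on C2 and a trifluoromethyl group on C5. In both sulfines, C6 is doubly bonded to S9 and bears one hydrogen, and S9 is singly bonded to O1, with a formal plus charge on S9 and a formal minus charge on O1. Two bonds form, C6-C2 and O1-C5, and none breaks. C6-S9 drops to a single bond. C2-C5 goes from a triple bond to a double bond. The formal charges are gone in the drawn products.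

The one change is the group on C6. In the cyanomethyl member, it is a methylene carrying a cyano group, with the methylene carbon bonded to C6. In the 4-(trifluoromethyl)phenyl member, it is a benzene ring bonded to C6 through one ring carbon, with a trifluoromethyl group para to that carbon. Note the position: in both members, this group is attached directly to a reacting atom, C6, which gains the new bond to C2.

Each product is a five-membered ring of C6, S9, O1, C5 and C2, with sulfur bonded to oxygen and C2-C5 as the ring's double bond. C6 is a stereocentre as drawn.

The zero of both barriers is the separated molecules; the energies at both levels rest on the geometries optimised at B3LYP-D3(BJ)/def2-SVP; every barrier below is an electronic energy in the gas phase; a gap is called only where it is larger than 1.0 kcal/mol.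

At M06-2X/def2-TZVP, the cyanomethyl member has a barrier of 18.7 kcal/mol and the 4-(trifluoromethyl)phenyl member one of 18.1 kcal/mol; the gap, 0.6 kcal/mol, is too close to call.

At ωB97M-V/def2-TZVP the barrier is 18.6 kcal/mol for the cyanomethyl member and 17.4 kcal/mol for the 4-(trifluoromethyl)phenyl member, a gap of 1.2 kcal/mol with the 4-(trifluoromethyl)phenyl member as the lower.

Going from M06-2X/def2-TZVP to ωB97M-V/def2-TZVP, the barrier of the cyanomethyl member moves by -0.1 kcal/mol, that of the 4-(trifluoromethyl)phenyl member by -0.7 kcal/mol; the 4-(trifluoromethyl)phenyl member's barrier less the cyanomethyl member's makes a gap of -0.6 kcal/mol before the change and of -1.2 kcal/mol after, a move of 0.6 kcal/mol.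

Among 566 counted pairs that 461 reactions of the class form, the same change of level moves a barrier by 0.6 kcal/mol in the median and a pair's gap by 0.2 kcal/mol, sizes without sign; eight of ten gaps move by 0.5 kcal/mol or less; the order that is called at M06-2X/def2-TZVP, in 259 pairs, stands at ωB97M-V/def2-TZVP in 251, is turned round in none and is too close to call in 8; this pair is among those counted.

When a further pair of the class is taken up, carry the gap over from M06-2X/def2-TZVP to ωB97M-V/def2-TZVP unchanged and allow 0.5 kcal/mol, which covers eight cases of ten; a single barrier is another matter: its median move, 0.6 kcal/mol, is at least twice the gap's, 0.2 kcal/mol; what is counted is how the change of level carries through a pair, not the error of either level.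

This pair's gap moves by 0.6 kcal/mol, beyond the 0.5 kcal/mol that eight of ten keep; at M06-2X/def2-TZVP the two are too close to call; at ωB97M-V/def2-TZVP the 4-(trifluoromethyl)phenyl member has the lower barrier.

How often such an estimate holds was counted on some computed cases of the class; for further cases it may hold less often.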